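Question: in the step `CCOC(=O)c1ccc(/[N:1]=[C:3](\C)[N:9]=[N+:2]=[N-:8])cc1>>CCOC(=O)c1ccc(-[n:1]2[c:3](C)[n:9][n:2][n:8]2)cc1`, which bonds change, between which atoms, and what barrier does the calculation give for it?

Answer: N1 carries a benzene ring, and that ring carries an ethyl ester group in the para position. N1 is joined by a double bond to C3. C3 carries a methyl group and, through a single bond, N9, the inner nitrogen of an azide group. The azide chain runs from N9 through N2 to N8. N2 bears a formal positive charge; the terminal N8 bears a formal negative charge and is bonded to N2 alone. The whole molecule is neutral.

As drawn, from left to right, this step is an azide-tetrazole ring closure.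

The two atoms that meet are N1 and N8, the ends of a chain with C3, N9 and N2 between them. N1-N8 forms, and it is the one new bond of the step. No bond breaks as drawn. With the product written in localised bonds, C3-N9 rises to a double bond, and N1-C3 and N2-N9 each drop to a single bond. Reactant and product are isomers, made of the same atoms. The ester group, its ethyl chain and the benzene ring stay as they are drawn in the reactant.

The product `CCOC(=O)c1ccc(-[n:1]2[n:8][n:2][n:9][c:3]2C)cc1` holds a new tetrazole ring of five atoms: N1, C3, N9, N2 and N8. N1 now has three neighbours: the benzene ring, C3 and N8. N8 is now bonded to both N1 and N2, and the formal charges of the azide group are gone. C3 keeps its methyl group and sits in the ring between N1 and N9.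

Geometries from B3LYP-D3(BJ)/def2-SVP; on them electronic energies in the gas phase, barriers from the reactant at its lowest located minimum.

At B3LYP-D3(BJ)/def2-SVP this step's barrier is 14.6 kcal/mol, at B3LYP-D3(BJ)/def2-TZVP 15.0 kcal/mol: a move by +0.4 kcal/mol.

Among the 355 steps of its class computed alike the median move is -0.1 kcal/mol; between -0.5 kcal/mol and +0.7 kcal/mol lie eight of ten: this step lies inside that span.

The class's median move, -0.1 kcal/mol, is small: what counts on a next step of this class computed alike is the allowance: the barrier at B3LYP-D3(BJ)/def2-SVP with the median added came within 0.8 kcal/mol of the barrier at B3LYP-D3(BJ)/def2-TZVP in eight of ten or more of these steps.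

Held against this step: the sum, 14.5 kcal/mol, lies 0.5 kcal/mol from the barrier at B3LYP-D3(BJ)/def2-TZVP, 15.0 kcal/mol: inside the allowance.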